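`CO/[CH:9]=[CH:8]/[CH:7]=[CH2:1].C=C[CH:5]=[O:6]>>C=C[C@H:5]1[CH2:1][CH:7]=[CH:8][C@H:9](OC)[O:6]1`

`C/[CH:9]=[CH:8]/[CH:7]=[CH2:1].C=C[CH:5]=[O:6]>>C=C[C@H:5]1[CH2:1][CH:7]=[CH:8][C@H:9](C)[O:6]1`

The two reactions shown share their class: either one, taken from left to right as drawn, is a hetero-Diels-Alder reaction of a diene with a heterodienophile.

One swap between the two: the methoxy member carries a methoxy group where the methyl member carries a methyl group. Left-hand side of each reaction: two molecules. One is an open chain of four carbons, C1, C7, C8, C9, with double bonds at C1-C7 and C8-C9. The other, common to both members, has a carbon-oxygen double bond, C5-O6, and a vinyl group on C5. Right-hand side: one molecule, a six-membered ring running C5, C1, C7, C8, C9, O6 and back to C5, with a single oxygen in it. Two bonds form: C1-C5 and C9-O6. Three double bonds are gone: C1-C7 drops to a single bond, and so do C8-C9 and C5-O6. C7-C8 rises to a double bond. Now the varied group. It stands directly on C9 on both sides, on an atom whose bonds change. On the left-hand side C9 is the chain end, double-bonded to C8. On the right-hand side C9 is a ring carbon, bonded to the ring oxygen O6 and to C8.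

Structures are not part of the comparison: reactants and products are those optimised at B3LYP-D3(BJ)/def2-SVP for both levels; lower means further towards the negative; at 1.0 kcal/mol or less apart, two reaction energies are too close to call; only the level changes; the reaction energies stay electronic and in the gas phase; either member's reaction energy is a difference between the separate, relaxed molecules of the two sides: right-hand side less left-hand side.

The methoxy member's reaction energy at M06-2X/def2-TZVP amounts to -27.7 kcal/mol, the methyl member's to -24.6 kcal/mol; the two differ by 3.1 kcal/mol, with the methoxy member the lower.

Taken at ωB97M-V/def2-TZVP, the reaction energy is -28.2 kcal/mol in the methoxy member's case and -24.4 kcal/mol in the methyl member's; the difference comes to 3.8 kcal/mol, and the lower value belongs to the methoxy member.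

The difference, the methyl member's reaction energy less the methoxy member's, is itself a reaction energy: that of a formal exchange, the methyl member's reaction run forwards and the methoxy member's run backwards.

As the level changes, the methoxy member's reaction energy shifts by -0.5 kcal/mol, the methyl member's by +0.2 kcal/mol; the difference between the two changes by 0.7 kcal/mol, from +3.1 kcal/mol to +3.8 kcal/mol.

In this class, where 527 pairs of 530 reactions are counted, one reaction energy shifts by 0.7 kcal/mol and a pair's difference by 0.2 kcal/mol (median sizes); in eight pairs out of ten the difference changes by 0.5 kcal/mol at most; ranking is possible at M06-2X/def2-TZVP for 373 pairs: at ωB97M-V/def2-TZVP the ranking comes out the same in 354, opposite in none, too close to call in 19; this pair is part of that count.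

For a pair of the class that was not counted, the difference at M06-2X/def2-TZVP serves as the estimate at ωB97M-V/def2-TZVP, to within 0.5 kcal/mol eight times out of ten; the ranking is kept in 354 of 373 ranked pairs; one reaction energy alone shifts by 0.7 kcal/mol in the median, at least double the 0.2 kcal/mol of a difference; the counts compare one setting with the other and give no verdict on either level.

Held against that rule, this pair's difference changes by 0.7 kcal/mol, outside the rule's 0.5 kcal/mol; and the methoxy member keeps the lower reaction energy from M06-2X/def2-TZVP to ωB97M-V/def2-TZVP.

How often such an estimate holds was counted on some computed cases of the class; for further cases it may hold less often.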